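`C[C:1](CC1CCC1)=[O+:7][BH3-:4]`

What does "the barrier" of this step mean, and how high is it?

Let us start with what is drawn. C1 carries a methyl group and a cyclobutylmethyl group, and it is double-bonded to O7, which bears a formal positive charge. O7 is bound to B4, which bears a formal negative charge and three hydrogens, one of them H4. The whole reaction as drawn is `C[C:1](CC1CCC1)=[O+:7][BH3-:4]>>C[C@H:1](CC1CCC1)[O:7][BH2:4]`.

The step drawn here, read from left to right, is a hydride shift from boron to carbon in the Lewis adduct of a borane and a carbonyl compound.

Reading the two sides against each other, the H4-C1 bond forms and the B4-H4 bond breaks. C1-O7 drops to a single bond, and C1 becomes a new stereocentre.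

Before any calculation, what could one say from these structures? The forecaster reasoned that coordination to boron activated C1 strongly and that this should keep the barrier down. The forecaster argued that the two alkyl groups should matter only slightly. For the step as a whole, the forecaster reasoned that a strong boron-oxygen bond and a carbon-hydrogen bond should outweigh the lost carbon-oxygen pi bond, the lost boron-hydrogen bond and the lost dative character.

Now we need a convention for the numbers. The level is ωB97M-V/def2-TZVP//B3LYP-D3(BJ)/def2-SVP in the gas phase and the energies are given in electronic energy, unless something else is named; a barrier is counted from the reactant at its lowest located minimum.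

On that footing, the calculation gives the step a 14.9 kcal/mol barrier in electronic energy above the reactant at its lowest located minimum at ωB97M-V/def2-TZVP//B3LYP-D3(BJ)/def2-SVP in the gas phase. The blind forecast of 11.0 kcal/mol for the barrier in electronic energy above the reactant at its lowest located minimum at ωB97M-V/def2-TZVP//B3LYP-D3(BJ)/def2-SVP in the gas phase lies 3.9 kcal/mol under the calculated value.

That figure is one of several for one and the same saddle point. On the geometries optimised at B3LYP-D3(BJ)/def2-SVP, the saddle point's and those of the minima on both sides, the barrier in electronic energy above the reactant at its lowest located minimum in the gas phase comes to 17.0 kcal/mol at B3LYP-D3(BJ)/def2-SVP, 14.7 kcal/mol at M06-2X/6-311+G(d,p), 15.1 kcal/mol at M06-2X/def2-TZVP, 15.9 kcal/mol at ωB97X-D/def2-TZVP and 14.9 kcal/mol at ωB97M-V/def2-TZVP.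

It helps to measure two of these against the level of the geometries. In electronic energy in the gas phase, the change from B3LYP-D3(BJ)/def2-SVP to M06-2X/6-311+G(d,p)//B3LYP-D3(BJ)/def2-SVP lowers the barrier, counted from the reactant at its lowest located minimum, by 2.3 kcal/mol. In electronic energy in the gas phase, the change from B3LYP-D3(BJ)/def2-SVP to M06-2X/def2-TZVP//B3LYP-D3(BJ)/def2-SVP lowers the barrier, counted from the reactant at its lowest located minimum, by 1.9 kcal/mol.

Last comes the question of what surrounds the molecule. Going from the gas phase to a conductor-like polarizable continuum model of toluene at B3LYP-D3(BJ)/def2-SVP, in electronic energy, raises the barrier, counted from the reactant at its lowest located minimum, by 1.4 kcal/mol, and going from the gas phase to the SMD (solvation model based on density) continuum model of toluene at B3LYP-D3(BJ)/def2-SVP, in electronic energy, raises the barrier, counted from the reactant at its lowest located minimum, by 1.4 kcal/mol. Going from the gas phase to a conductor-like polarizable continuum model of acetonitrile at B3LYP-D3(BJ)/def2-SVP, in electronic energy, raises the barrier, counted from the reactant at its lowest located minimum, by 2.6 kcal/mol, and going from the gas phase to the SMD (solvation model based on density) continuum model of acetonitrile at B3LYP-D3(BJ)/def2-SVP, in electronic energy, raises the barrier, counted from the reactant at its lowest located minimum, by 3.2 kcal/mol.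

So much for the climb; now for where the step leads. The path ends with a reaction energy in electronic energy between the minima at the two ends of the path at ωB97M-V/def2-TZVP//B3LYP-D3(BJ)/def2-SVP in the gas phase that comes to -30.5 kcal/mol. The geometry level gives a reaction energy in electronic energy between the minima at the two ends of the path at B3LYP-D3(BJ)/def2-SVP in the gas phase that comes to -30.6 kcal/mol. The separated molecules show a reaction energy in electronic energy between the separate, relaxed molecules of the two sides at ωB97M-V/def2-TZVP//B3LYP-D3(BJ)/def2-SVP in the gas phase that comes to -33.5 kcal/mol. The blind forecast of -40.0 kcal/mol for the reaction energy in electronic energy between the separate, relaxed molecules of the two sides at ωB97M-V/def2-TZVP//B3LYP-D3(BJ)/def2-SVP in the gas phase lies 6.5 kcal/mol under the calculated value.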